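The forecaster saw this reaction, with the bonds that change marked, and it knew the level and the medium: `C[C:7]([CH3:1])=[CH:9]/[C:3](C)=[N:8]/c1cccc(C#N)c1>>C[C:7](=[CH2:1])/[CH:9]=[C:3](/C)[NH:8]c1cccc(C#N)c1`. It saw no number of the calculation.

What do the structures themselves say? H1 sits on C1, a methyl carbon attached to C7. C7 is double-bonded to C9, C9 is singly bonded to C3, and C3 is double-bonded to N8, which bears the cyanophenyl ring. H1-C1 breaks and H1-N8 forms. C1-C7 and C9-C3 each rise to a double bond, while C7-C9 and C3-N8 each drop to a single bond.

The step drawn here, read from left to right, is a [1,5] sigmatropic shift of hydrogen from a methyl group, cis to the imine carbon and facing the lone pair of nitrogen, to the nitrogen of a 1-azadiene, giving a dienamine.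

How high should the climb be? The forecaster reasoned that the hydrogen would have to bridge two termini held fairly far apart. It mistakenly thought the carbon-hydrogen bond of the methyl group strong and unactivated, when that bond is in fact allylic. The forecaster expected nitrogen to accept the hydrogen more willingly than a carbon terminus would, and it expected the growing conjugation with the cyanophenyl ring to give some stabilization. The forecaster concluded that the barrier should lie below that of a pure hydrocarbon analogue, and it guessed a figure for it.

What should the moving hydrogen look like at the top? The forecaster pictured a roughly symmetric bridge. It expected the carbon-hydrogen bond to be stretched well beyond its normal length. The forecaster reasoned that the nitrogen-hydrogen distance should be somewhat shorter than the carbon-hydrogen one because nitrogen bonds to hydrogen at a shorter equilibrium distance.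

Where on the path should that point lie? The forecaster expected the overall reaction to be close to thermoneutral, and it concluded that the transition state should sit near the middle of the path.

Now the climb itself. What follows is electronic energy at ωB97M-V/def2-TZVP on geometries from B3LYP-D3(BJ)/def2-SVP in the gas phase, with each barrier counted from the reactant at its lowest located minimum, wherever nothing else is named. In the calculation, the path runs in one stage, through a saddle point with a single imaginary frequency of 1758i cm-1. The climb comes out as a 29.4 kcal/mol barrier in electronic energy above the reactant at its lowest located minimum at ωB97M-V/def2-TZVP//B3LYP-D3(BJ)/def2-SVP in the gas phase. The blind forecast of 33.0 kcal/mol for the barrier in electronic energy above the reactant at its lowest located minimum at ωB97M-V/def2-TZVP//B3LYP-D3(BJ)/def2-SVP in the gas phase proved 3.6 kcal/mol too high.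

And the far end of the step? Between its two ends the calculation has a reaction energy that comes to 5.7 kcal/mol in electronic energy between the reactant and the product, each at its lowest located minimum at ωB97M-V/def2-TZVP//B3LYP-D3(BJ)/def2-SVP in the gas phase. At this level the step is more uphill than the nearly thermoneutral reaction that the forecaster expected.

Where is H1 at the top of the climb? On the carbon side the computed structures set H1-C1 measuring 1.10 Å at the reactant end of the path against H1-C1 measuring 1.39 Å at the transition state. The forecast of 1.40 Å for H1-C1 proved 0.01 Å too long, which counts as a hit. On the nitrogen side they set H1-N8 measuring 1.02 Å at the product end of the path against H1-N8 measuring 1.31 Å at the transition state. The forecast of 1.33 Å for H1-N8 proved 0.02 Å too long, which counts as a hit.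

What do the atoms around the moving hydrogen carry? Charges are IAO charges and bond orders are Wiberg bond orders in the IAO basis, at B3LYP-D3(BJ)/def2-SVP. H1 has a charge of 0.16 e on H1 at the reactant end of the path beside a charge of 0.22 e on H1 at the transition state. C1 has a charge of -0.39 e on C1 at the reactant end of the path beside a charge of -0.46 e on C1 at the transition state. N8 has a charge of -0.29 e on N8 at the reactant end of the path beside a charge of -0.26 e on N8 at the transition state.

How is the motion over the saddle shared out? H1-N8 makes up 53% of the stretching of the two forming and breaking bonds in the imaginary mode, and H1-C1 makes up 47% of the stretching of the two forming and breaking bonds in the imaginary mode.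

What has become of the chain of heavy atoms? The optimised saddle point has C1-C7 with a bond order of 1.33 at the transition state and C9-C3 with a bond order of 1.33. The same chain also has C7-C9 with a bond order of 1.44 and C3-N8 with a bond order of 1.45.

How far have the bonds to H1 come? The structure has H1-N8 with a bond order of 0.44 and H1-C1 with a bond order of 0.45. H1-N8 has covered 50% of the way to its product bond order, and H1-C1 has covered 54% of the way to its product bond order. The two forming and breaking bonds have made 52% of their change in bond order on average. H1-C1 and H1-N8 are about equally far along at the transition state. As for the place of this point on the path, the blind forecast that the transition state would be central holds: the transition state is central.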